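`O[N:8]=[CH2:5].C[CH2:4][CH2:9]N>>O[NH:8][CH3:5].C/[CH:4]=[CH:9]/N`

Of the two carbon-hydrogen bonds given up by the neighbouring carbons of the amine chain, and the two bonds to hydrogen made at the carbon-nitrogen double bond of the oxime, which has come furthest at the transition state?

The partners are `O[N:8]=[CH2:5]`, a methylene group doubly bonded to a nitrogen that bears a hydroxyl group, and `C[CH2:4][CH2:9]N`, a three-carbon chain ending in an amino group. The products are `O[NH:8][CH3:5]` and `C/[CH:4]=[CH:9]/N`. H9-C9 and H4-C4 break; C5-H9 and N8-H4 form. The reacting atoms form a ring of six atoms at the transition state.

For the oxime and the amine, where the path begins and where it ends, the molecules lie side by side in one complex.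

The Wiberg bond orders (IAO basis, at B3LYP-D3(BJ)/def2-SVP) of the bonds that change, each at the reactant end of the path, at the transition state and at the product end: C5-H9 0.00, 0.70, 0.95; N8-H4 0.00, 0.26, 0.89; H9-C9 0.94, 0.23, 0.00; H4-C4 0.95, 0.67, 0.02; C9-C4 1.01, 1.20, 1.77; C5-N8 1.93, 1.26, 1.03.

H9-C9 joins a hydrogen to the carbon that bears the amino group, and N8-H4 joins the other hydrogen to the oxime nitrogen; among the bonds that form or break the one furthest along at the transition state is H9-C9, which breaks, at 76% of its change in bond order; the one least far along is N8-H4, which forms, at 29%.

Atom by atom, the IAO charge, at B3LYP-D3(BJ)/def2-SVP, in e at the reactant end of the path, the transition state, the product end: H9 0.08, 0.07, 0.10; C9 -0.11, 0.01, -0.03; C4 -0.22, -0.26, -0.25; H4 0.11, 0.16, 0.25; N8 -0.08, -0.24, -0.23; C5 -0.15, -0.23, -0.27.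

N8 is the nitrogen between the hydroxyl group and the methylene carbon C5, and the largest shift toward negative charge among the named atoms on the way to the transition state is N8's: 0.16 e.

C9 sits between the amino nitrogen and the chain carbon C4, and among the named atoms C9 has become more positive by 0.12 e on the way to the transition state, more than any other.

By the transition state the larger part of the shift in charge on the named atoms has taken place.

Added up over the changing bonds that end at one atom, the Wiberg orders at the reactant end of the path, at the transition state and at the product end come to: N8 (N8-H4 and C5-N8): 1.93, 1.52, 1.92, lowest at the transition state; C9 (H9-C9 and C9-C4): 1.95, 1.43, 1.77, lowest at the transition state.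

For the passage of both hydrogens from the amine chain to the oxime, the calculation gives a 49.6 kcal/mol barrier in electronic energy above the separated molecules at ωB97M-V/def2-TZVP//B3LYP-D3(BJ)/def2-SVP in the gas phase.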